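The reaction `CCC(=O)[C:6]#[C:5][CH2:7][O:1][CH:3]=[CH2:2]>>CCC(=O)[C:6]([CH2:2][CH:3]=[O:1])=[C:5]=[CH2:7]` has to make the C2-C6 bond and break the O1-C7 bond. As drawn, from left to right, this step is a propargyl Claisen-type [3,3]-sigmatropic rearrangement to an allene. The reactant `[CH2:2]=[CH:3][O:1][CH2:7][C:5]#[C:6]C(=O)CC` is an open chain built around the ether oxygen O1. On one side O1 carries a vinyl group: C3 bears one hydrogen and is doubly bonded to C2, a terminal methylene with two hydrogens. On the other side O1 carries C7, a methylene group with two hydrogens, joined by a single bond to C5. C5 bears no hydrogen and is triply bonded to C6. C6 also bears no hydrogen, and its remaining bond goes to the carbonyl carbon of an ethyl ketone. That ketone group takes part in none of the bonds that change. The ends of the two unsaturated arms are C2 and C6, and these are the atoms that the new carbon-carbon bond joins. At the saddle point the reacting atoms O1, C3, C2, C6, C5 and C7 form a ring of six atoms. Along with the new C2-C6 bond and the loss of O1-C7, four bonds change their order. C3-O1 rises to a double bond, and C7-C5 rises to a double bond. C2-C3 drops to a single bond, and C5-C6 drops to a double bond. The product `[CH2:7]=[C:5]=[C:6]([CH2:2][CH:3]=[O:1])C(=O)CC` is again an open chain. Its new features are an aldehyde group at C3, which keeps its hydrogen and now bears the methylene C2, and an allene running from C7 through C5 to C6. C7 is the terminal methylene of that allene, and C6 bears both the ketone carbonyl carbon and C2. Geometries from B3LYP-D3(BJ)/def2-SVP; on them electronic energies in the gas phase, barriers from the reactant at its lowest located minimum. This step's barrier reads 26.3 kcal/mol at B3LYP/def2-SVP and 23.0 kcal/mol at B3LYP-D3(BJ)/def2-SVP, a move by -3.3 kcal/mol. For that change the class's median is -2.3 kcal/mol over 112 steps computed alike; eight of ten lie between -3.9 kcal/mol and -1.1 kcal/mol; this step lies inside that span. The barrier at B3LYP/def2-SVP with the class's median added came within 1.6 kcal/mol of the barrier at B3LYP-D3(BJ)/def2-SVP in eight of ten or more of these steps: allow for as much on a next step of the class. For this step the sum is 24.0 kcal/mol and the barrier at B3LYP-D3(BJ)/def2-SVP 23.0 kcal/mol: 1.0 kcal/mol apart, within the allowance; taken as it is, the barrier at B3LYP/def2-SVP misses that at B3LYP-D3(BJ)/def2-SVP by 3.3 kcal/mol; this step is itself among the 112 steps counted.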